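`CCC(=O)[C:1]1=[CH:2][O:5][C:7]1(C)C>>CCC(=O)[C:1]([CH:2]=[O:5])=[C:7](C)C`

`C[C:7]1(C)[O:5][CH:2]=[C:1]1F>>C[C:7](C)=[C:1](F)[CH:2]=[O:5]`

The two reactions drawn here belong to one class: read from left to right, each is a four-electron ring opening of a 2H-oxete.

What stays the same in the propanoyl member and the fluoro member is the ring: four atoms, three of them carbon and one oxygen, with one carbon-carbon double bond. Going round it, C1 is double-bonded to C2, C2 carries a hydrogen and is bonded to O5, O5 is bonded to C7, and C7, which carries two methyl groups, is bonded back to C1. In both reactions O5-C7 breaks and no new connection forms between atoms. In the same step, C2-C1 drops to a single bond, O5-C2 rises to a double bond and C1-C7 rises to a double bond. The one group that differs stands on C1: a propanoyl group, attached through its carbonyl carbon, in the propanoyl member, and a fluorine atom in the fluoro member. C1 is bonded to C7, one end of the breaking bond, and is itself no end of that bond. Each product is an open chain in which C2 and O5 make up an aldehyde group on C1, and C1 is double-bonded to C7. The propanoyl member's product is thus a ketone and an aldehyde in one molecule, and the fluoro member's product is an aldehyde with fluorine on C1.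

The numbers compared are barriers at B3LYP-D3(BJ)/def2-SVP in the gas phase; the geometries come from B3LYP-D3(BJ)/def2-SVP for both kinds of energy, the harmonic frequencies from the same level; a barrier means, for both members, the height above the reactant at its lowest located minimum; gaps of 1.0 kcal/mol or less are left uncalled; a free energy here means 298.15 K and an ideal gas at 1 atm for every molecule. For the propanoyl member the barrier in electronic energy is 19.7 kcal/mol, for the fluoro member it is 25.7 kcal/mol, a gap of 6.0 kcal/mol with the propanoyl member as the lower. The propanoyl member's barrier stands at 17.6 kcal/mol and the fluoro member's at 23.6 kcal/mol in free energy: the propanoyl member has the lower barrier, by 6.0 kcal/mol. From electronic energy to free energy the propanoyl member's barrier moves by -2.1 kcal/mol and the fluoro member's by -2.1 kcal/mol; the gap, the fluoro member's barrier less the propanoyl member's, stays at +6.0 kcal/mol: unchanged to the tenth. Over 368 counted pairs, made of 264 reactions of this class, by size, the median move is 1.9 kcal/mol for a barrier and 0.4 kcal/mol for a gap, and eight gaps of ten move by 1.0 kcal/mol or less; of the 296 pairs whose gap is called in electronic energy, the order in free energy is the same in 282, the reverse in none and too close to call in 14; the count takes in this pair too. With a further pair of the class in view, the gap in electronic energy stands for the gap in free energy, give or take 1.0 kcal/mol in eight cases of ten; a barrier by itself moves by 1.9 kcal/mol in the median, at least twice as far as a gap (0.4 kcal/mol); these numbers are on the change of the kind of energy alone, not on how true the harmonic treatment is. This pair's gap moves by 0.0 kcal/mol, within the allowance of 1.0 kcal/mol; the propanoyl member has the lower barrier in electronic energy and in free energy alike: the order holds.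

How often such an estimate holds was counted on some computed cases of the class; for further cases it may hold less often.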